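I have this step's barrier from two kinds of calculation: what should I make of the pair, and what do I allow for on a next step of its class?

Start with the drawing: `O=S(=O)(c1ccccc1)[CH:8]=[N+:4]=[N-:5].CS[C:1]#[CH:2]>>CS[C:1]1=[CH:2][N:5]=[N:4][C@@H:8]1S(=O)(=O)c1ccccc1`. On the left, C8 carries one hydrogen and a phenylsulfonyl group, bonded through its sulfur, and C8 is joined by a double bond to N4. N4 bears a formal positive charge and is joined in turn to the terminal N5, which bears a formal negative charge. In the partner, C1 and C2 are joined by a triple bond; C1 carries a methylthio group, bonded through its sulfur, and C2 carries one hydrogen.

The step drawn here, read from left to right, is a 1,3-dipolar cycloaddition of a diazo compound to an alkyne.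

Two bonds form in this step. C8-C1 is the new bond from the carbon end of the diazo chain to the alkyne carbon that holds the sulfur, and N5-C2 is the new bond from the terminal nitrogen to the alkyne carbon that holds the hydrogen. Of the bonds present on the left, C8-N4 drops to a single bond, and C1-C2 is drawn as a double bond on the right where it was triple on the left. N5-N4 is drawn as a double bond on both sides of the arrow. At the saddle point the reacting atoms form a ring of five atoms.

The product is a neutral ring of five atoms. C8 is now a saturated carbon, drawn with a defined configuration, and bears its hydrogen and the phenylsulfonyl group; C1 bears the methylthio group and C2 its hydrogen, on the ring's carbon-carbon double bond.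

Electronic energies in the gas phase, barriers from the separated molecules; both levels on geometries from B3LYP-D3(BJ)/def2-SVP.

+4.1 kcal/mol: by so much this step's barrier moves from B3LYP-D3(BJ)/def2-SVP, 9.8 kcal/mol, to B3LYP-D3(BJ)/def2-TZVP, 13.9 kcal/mol.

Among the 226 steps of its class computed alike the median move is +2.8 kcal/mol; between +1.8 kcal/mol and +4.6 kcal/mol lie eight of ten: this step lies inside that span.

What to allow for on a next step of this class computed alike: 1.8 kcal/mol around the barrier at B3LYP-D3(BJ)/def2-SVP with the class's median added, as in eight of ten or more of these steps.

Tried on this step: 12.6 kcal/mol expected, 13.9 kcal/mol found at B3LYP-D3(BJ)/def2-TZVP: off by 1.3 kcal/mol, inside the allowance.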